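What is the barrier of the step `c1ccc([C:7]2=[CH:4][CH2:9]C[CH2:5]2)nc1>>c1ccc([C:7]2=[CH:5]C[CH:9]=[CH:4]2)nc1.[H][H]`, and which numbers can rightly be quoted as that barrier?

H5-C5 and C9-H9 break and H5-H9 forms, while C5-C7 rises to a double bond, C4-C9 rises to a double bond and C7-C4 drops to a single bond. The step drawn here, read from left to right, is a loss of dihydrogen from a five-membered ring (a 1,4-elimination across the ring). The two carbons that give up their hydrogens, C5 and C9, both stand next to the one ring methylene, which keeps its place in the product. The pyridyl group stays on C7 throughout, and the ring still has five members at the end, now with two double bonds. Dihydrogen leaves as a second product.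

Three things are open. How high is the saddle point that connects these structures? Does that height stay the same from one kind of energy to the next? From which point on the reactant side is it counted? One molecule enters this step, so the count starts from that molecule and involves no pair of partners.

Unless something else is named, an energy here is an electronic energy at ωB97M-V/def2-TZVP on geometries from B3LYP-D3(BJ)/def2-SVP in the gas phase, and a barrier is counted from the reactant at its lowest located minimum. The step carries a 64.5 kcal/mol barrier in electronic energy above the reactant at its lowest located minimum at ωB97M-V/def2-TZVP//B3LYP-D3(BJ)/def2-SVP in the gas phase.

Now the kinds of energy, one at a time. Zero-point energy is the vibrational energy that every molecule keeps even in its lowest quantum state. Once this term is included, the saddle point stands at a 59.5 kcal/mol barrier in electronic energy with zero-point energy above the reactant at its lowest located minimum at ωB97M-V/def2-TZVP//B3LYP-D3(BJ)/def2-SVP in the gas phase. Enthalpy is the next kind, and there the step has a 59.1 kcal/mol barrier in enthalpy above the reactant at its lowest located minimum at ωB97M-V/def2-TZVP//B3LYP-D3(BJ)/def2-SVP in the gas phase. Free energy in its harmonic form brings a 59.7 kcal/mol barrier in free energy (harmonic, 1 atm) above the reactant at its lowest located minimum at ωB97M-V/def2-TZVP//B3LYP-D3(BJ)/def2-SVP in the gas phase. Seen as a shift, going from electronic energy to free energy (harmonic, 1 atm) at B3LYP-D3(BJ)/def2-SVP in the gas phase lowers the barrier, counted from the reactant at its lowest located minimum, by 4.8 kcal/mol.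

What happens once the low modes get their own treatment? The calculation then arrives at a 59.8 kcal/mol barrier in free energy (low modes after Grimme, 1 atm) above the reactant at its lowest located minimum at ωB97M-V/def2-TZVP//B3LYP-D3(BJ)/def2-SVP in the gas phase.

The standard state is the last thing to vary among the kinds of energy. The harmonic treatment, taken to the other standard state, has a 59.7 kcal/mol barrier in free energy (harmonic, 1 M) above the reactant at its lowest located minimum at ωB97M-V/def2-TZVP//B3LYP-D3(BJ)/def2-SVP in the gas phase. With the low modes after Grimme, the same change of standard state leads to a 59.8 kcal/mol barrier in free energy (low modes after Grimme, 1 M) above the reactant at its lowest located minimum at ωB97M-V/def2-TZVP//B3LYP-D3(BJ)/def2-SVP in the gas phase.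

There remains the starting point. All of the barriers so far are counted from the reactant at its lowest located minimum, and the path has a minimum of its own at its reactant end. The step then carries a 64.4 kcal/mol barrier in electronic energy above the minimum at the reactant end of the path at ωB97M-V/def2-TZVP//B3LYP-D3(BJ)/def2-SVP in the gas phase.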